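Which bonds have to be made and broken in `CC(=O)[C:9](C)=[N+:7]=[N-:3].FC(F)(F)[C:6]#[CH:1]>>CC(=O)[C@:9]1(C)[N:7]=[N:3][C:6](C(F)(F)F)=[CH:1]1`?

Two new bonds have to be made, C9-C1 and N3-C6, and no bond is lost outright. As drawn, from left to right, this step is a 1,3-dipolar cycloaddition of a diazo compound to an alkyne. The left-hand molecule is the diazo compound: its C9 carries a methyl group and an acetyl group and is double-bonded to N7, which is double-bonded in turn to the terminal N3. As drawn, N7 has a formal positive charge and N3 a formal negative charge. The right-hand molecule is an alkyne, with a terminal C1 bearing a hydrogen and triple-bonded to C6, which bears the trifluoromethyl group. The new bond C9-C1 joins the diazo carbon to the hydrogen-bearing alkyne carbon, and the new bond N3-C6 joins the terminal nitrogen to the carbon with the trifluoromethyl group. C9-N7 drops to a single bond, and C1-C6 drops from a triple to a double bond. The product is one molecule with a five-membered ring of C9, N7, N3, C6 and C1, and it carries no formal charges. Its ring also holds a double bond between N7 and N3. C9 is now a ring carbon with four single bonds, to N7, C1, the methyl group and the acetyl group, and it is drawn as a stereocentre.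

Reaction energies are differences between the separate, relaxed molecules of the two sides; the comparison is of electronic energies in the gas phase; the two levels differ in how the energy is computed, not in the structures: the geometries are those of B3LYP-D3(BJ)/def2-SVP. The reaction energy of this step is -50.1 kcal/mol at B3LYP-D3(BJ)/def2-SVP, -44.1 kcal/mol at B3LYP-D3(BJ)/def2-TZVP: the reaction energy shifts by +6.0 kcal/mol. For this class (479 counted steps), the same change of level shifts the reaction energy by +5.4 kcal/mol in the median, by +4.5 kcal/mol to +7.5 kcal/mol in eight of ten; among those counted, this step lies inside that span. For a further step in this class, add 5.4 kcal/mol to its reaction energy at B3LYP-D3(BJ)/def2-SVP to estimate the one at B3LYP-D3(BJ)/def2-TZVP, give or take 2.1 kcal/mol, as far as that span reaches from the median; the margin tells how well the one level can stand in for the other in this class, not how accurate either is. On this step: -50.1 kcal/mol plus 5.4 kcal/mol gives -44.7 kcal/mol, where B3LYP-D3(BJ)/def2-TZVP gives -44.1 kcal/mol; the two values lie 0.6 kcal/mol apart, inside the margin. On the same geometries the more reliable ωB97M-V/def2-TZVP gives this step a reaction energy of -53.6 kcal/mol.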